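Let us start with what is drawn on the board. We have `CC[C:5]#[N+:6][O-:3]`, with an ethyl group on C5, a formal positive charge on N6 and a formal negative charge on O3. Next to it stands `CC/[CH:4]=[CH:7]/C=O`, where C4 carries an ethyl group and C7 carries the aldehyde. The product is `CC[C:5]1=[N:6][O:3][C@H:7](C=O)[C@H:4]1CC`, a ring of five atoms as drawn. Two new bonds are needed: C5-C4 forms and O3-C7 forms. The triple bond C5-N6 drops to a double bond, and the double bond C4-C7 drops to a single bond. At the saddle point the reacting atoms form a ring of five atoms, and the aldehyde carbonyl group is s-cis to the reacting double bond.

What would we say with no computer at hand? The forecaster pictured both new bonds growing in one transition state, with no intermediate. The forecaster reasoned that the aldehyde pulls electron density out of the double bond, and it reasoned that this would help the dipole to attack. The ethyl group on C4 was expected to cost something, while the ethyl group on C5 was expected to help the interaction. The forecaster argued that the dipole needs no great reshaping (probably a mistake, since the linear nitrile oxide must bend considerably to form the ring) and the alkene is activated, so the climb should be an easy one. For the reaction energy, the forecaster reasoned that pi bonding is traded for two sigma bonds, which should release much energy. It thought that the lost conjugation of the aldehyde would take some of that back.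

Now we need a convention, and we say it once: barriers are counted from the separated molecules; unless something else is named they are given in electronic energy, in the gas phase, at ωB97M-V/def2-TZVP//B3LYP-D3(BJ)/def2-SVP. On that footing the saddle point has a barrier in electronic energy above the separated molecules at ωB97M-V/def2-TZVP//B3LYP-D3(BJ)/def2-SVP in the gas phase that comes to 12.8 kcal/mol. The blind forecast of 13.5 kcal/mol for the barrier in electronic energy above the separated molecules at ωB97M-V/def2-TZVP//B3LYP-D3(BJ)/def2-SVP in the gas phase was 0.7 kcal/mol too high, which counts as a hit. Turning to the two sides of the equation, the blind forecast of -47.0 kcal/mol for the reaction energy in electronic energy between the separate, relaxed molecules of the two sides at ωB97M-V/def2-TZVP//B3LYP-D3(BJ)/def2-SVP in the gas phase was 2.2 kcal/mol too low.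

The same saddle point can be quoted in other kinds of energy, and we walk through them in turn. As for the vibrational ground level, going from electronic energy to electronic energy with zero-point energy at B3LYP-D3(BJ)/def2-SVP in the gas phase moves the barrier, counted from the separated molecules, by 1.0 kcal/mol, which counts as about the same. With thermal terms included, going from electronic energy to enthalpy at B3LYP-D3(BJ)/def2-SVP in the gas phase moves the barrier, counted from the separated molecules, by 0.4 kcal/mol, which counts as about the same. The free energy of activation is the difference in free energy between the transition state and the starting molecules, the quantity that enters the rate expression. On that step, going from electronic energy to free energy (harmonic, 1 atm) at B3LYP-D3(BJ)/def2-SVP in the gas phase raises the barrier, counted from the separated molecules, by 13.6 kcal/mol. The way the low modes are treated is a further choice, and with it we write down a barrier in free energy (low modes after Grimme, 1 atm) above the separated molecules at ωB97M-V/def2-TZVP//B3LYP-D3(BJ)/def2-SVP in the gas phase that comes to 27.2 kcal/mol. The standard state is the remaining choice, and there the calculation gives a barrier in free energy (low modes after Grimme, 1 M) above the separated molecules at ωB97M-V/def2-TZVP//B3LYP-D3(BJ)/def2-SVP in the gas phase that comes to 25.3 kcal/mol.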